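`[N-:5]=[N+:6]=[O:9].CS(=O)(=O)/[CH:2]=[CH:4]/C`

This case joins two small molecules, and every substituent in it sits on one of them. In the nitrous oxide the chain runs N5, N6, O9: N6 in the middle carries the formal positive charge, N5 at one end carries the formal negative charge, and O9 stands at the other end. In the alkene, C2 and C4 share the double bond; C2 bears the methylsulfonyl group, C4 bears a methyl group, and each keeps one hydrogen. The reaction as drawn is `[N-:5]=[N+:6]=[O:9].CS(=O)(=O)/[CH:2]=[CH:4]/C>>CS(=O)(=O)[C@@H:2]1[O:9][N:6]=[N:5][C@H:4]1C`. The step drawn here, read from left to right, is a 1,3-dipolar cycloaddition of nitrous oxide to an alkene.

Two bonds form, O9-C2 and N5-C4, and these join the two ends of the chain to the two alkene carbons. O9 goes to the carbon bearing the methylsulfonyl group, and N5 goes to the carbon bearing the methyl group. C2-C4 drops to a single bond, and O9-N6 drops to a single bond. The product as drawn is a ring of five atoms in the sequence C2, O9, N6, N5, C4, with the methylsulfonyl group and the methyl group on its two carbons. The formal charges of the chain are gone in the product as drawn. What the drawing leaves open is the energy along the path and the place of the transition state on it.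

For what comes, unless something else is named, barriers are counted from the complex of the two partners and given in electronic energy, in the gas phase, at B3LYP-D3(BJ)/def2-SVP. Likewise, by bond order is meant the Wiberg bond order in the IAO basis. The pairs to watch are O9 with C2 and N5 with C4. 5% into the stretch of the path in which the bonds change, the electronic energy at B3LYP-D3(BJ)/def2-SVP in the gas phase stands at 17.7 kcal/mol above the complex of the two partners; O9-C2 is 2.43 Å long (bond order 0.06), N5-C4 is 2.39 Å long (0.07).

Where does the transition state lie? The transition state lies at 45% of the stretch of the path in which the bonds change. How far have the forming bonds come there? Early or late is judged here by the bond orders: on average the two forming bonds have come 40% of their way at the transition state (early under 40%, late over 60%), which makes it central; the place on the way, in per cent of the stretch, is a second measure. How high does it stand? The calculation finds a 30.5 kcal/mol barrier in electronic energy above the complex of the two partners at B3LYP-D3(BJ)/def2-SVP in the gas phase. Beside it stands a 34.3 kcal/mol barrier in electronic energy above the complex of the two partners at ωB97M-V/def2-TZVP//B3LYP-D3(BJ)/def2-SVP in the gas phase. The path runs in one stage.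

Past the transition state, O9-C2 and N5-C4 are again the bonds to read. 96% into the stretch of the path in which the bonds change, the electronic energy at B3LYP-D3(BJ)/def2-SVP in the gas phase stands at 3.4 kcal/mol above the complex of the two partners; O9-C2 is 1.55 Å long (bond order 0.88), N5-C4 is 1.53 Å long (0.93). The point at 96% of that stretch is not the path's end: its energy stands 6.9 kcal/mol above the minimum at the product end of the path. The step comes out with a -3.5 kcal/mol reaction energy in electronic energy between the minima at the two ends of the path at B3LYP-D3(BJ)/def2-SVP in the gas phase.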